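The question is which bonds change in the step `C[N-:9][N+:4]#[C:5]C(F)(F)F.C/[CH:1]=[CH:8]/C=O>>C[N:9]1[N:4]=[C:5](C(F)(F)F)[C@@H:1](C)[C@@H:8]1C=O` and how high the barrier of that step is. In `C[N-:9][N+:4]#[C:5]C(F)(F)F` a methyl group sits on N9 and a trifluoromethyl group on C5; in `C/[CH:1]=[CH:8]/C=O` a methyl group sits on C1 and an aldehyde group on C8. The step drawn here, read from left to right, is a 1,3-dipolar cycloaddition of a nitrile imine to an alkene.

The nitrile imine is a chain of three heavy atoms: N9, N4 and C5. As drawn, N9 carries the formal negative charge and N4 the formal positive charge; N4 is joined to C5 by a triple bond and to N9 by a single bond. The two ends of the chain are N9 and C5, and each bears one carbon substituent and no hydrogen. The alkene has its carbon-carbon double bond between C1 and C8, with one hydrogen on each of these two carbons, and its methyl and aldehyde groups are drawn trans across that bond.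

Two bonds form in this step. C5-C1 forms between the carbon end of the chain and the alkene carbon bearing the methyl group. N9-C8 forms between the nitrogen end of the chain and the alkene carbon bearing the aldehyde group. C1-C8 drops to a single bond. N9-N4 is drawn as a single bond on both sides of the arrow. No drawn bond breaks.

The product is a five-membered ring of N9, N4, C5, C1 and C8, with a double bond between N4 and C5 and no formal charge. C5 now bears the trifluoromethyl group and C1; C1 bears its methyl group, a hydrogen and C8; C8 bears its aldehyde group, a hydrogen and N9.

Barriers from the complex of the two partners, in electronic energy, in the gas phase, on geometries optimised at B3LYP-D3(BJ)/def2-SVP. From the separated molecules this step's barrier at B3LYP-D3(BJ)/def2-SVP reads -0.5 kcal/mol: the minus sign means that the saddle point lies below them; they first bind to a complex 7.8 kcal/mol below them, and from that complex the barriers here are counted. One caution: in a basis of this size each partner borrows the other's basis functions once the two are close, which lowers the complex and the transition state by a few kcal/mol against the separated molecules (basis-set superposition). This step's barrier reads 7.3 kcal/mol at B3LYP-D3(BJ)/def2-SVP and 10.4 kcal/mol at ωB97M-V/def2-TZVP, a move by +3.1 kcal/mol. That move has a median of +1.8 kcal/mol in its class (285 steps computed alike) and runs from +0.5 kcal/mol to +3.1 kcal/mol in eight of ten: this step lies at the upper edge of that span. The barrier at B3LYP-D3(BJ)/def2-SVP with the class's median added came within 1.3 kcal/mol of the barrier at ωB97M-V/def2-TZVP in eight of ten or more of these steps: allow for as much on a next step of the class. On this step itself 7.3 kcal/mol with the median added gives 9.1 kcal/mol, 1.3 kcal/mol from the 10.4 kcal/mol at ωB97M-V/def2-TZVP: within that allowance; with nothing added the two barriers lie 3.1 kcal/mol apart; this step is itself among the 285 steps counted.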